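`N#C[c:3]1[cH:2][cH:7]o[cH:8]1.N/C(=[O+]\[B-](Cl)(Cl)Cl)[CH:1]=[CH2:6]`

Student: How close can someone come to the barrier and the saddle-point geometry of this cycloaddition from the drawn structures alone?

Let us go through one attempt. The forecaster thought at once of the boron trichloride on the amide oxygen, which it pictured as draining electron density from the alkene through the carbonyl group. The forecaster reasoned that the terminal carbon C6 would be left as the electrophilic end, and that C1 would be the weaker one. The cyano group on the furan ring was thought to weaken the four-carbon component. The forecaster judged the Lewis acid to be the stronger influence, and it reasoned that the furan would still have to pay for giving up its stabilisation. From the polarisation it expected the bond to C6 to be the short one at the saddle point, and the bond to C1 was expected to stay long. The forecaster argued that the furan would still be close to its starting geometry with only one bond substantially made, so that the transition state should be early.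

Before any number, the names and the drawing. In what follows, partner A is `N#C[c:3]1[cH:2][cH:7]o[cH:8]1`, which bears C2, C3, C7 and C8, and partner B is `[CH2:6]=[CH:1]/C(N)=[O+]/[B-](Cl)(Cl)Cl`, which bears C1 and C6. The whole step is `N#C[c:3]1[cH:2][cH:7]o[cH:8]1.N/C(=[O+]\[B-](Cl)(Cl)Cl)[CH:1]=[CH2:6]>>N#C[C:3]1=[CH:2][C@H:7]2O[C@@H:8]1[CH2:6][C@H:1]2/C(N)=[O+]/[B-](Cl)(Cl)Cl`. As drawn, C7-C1 forms and C8-C6 forms, so a new six-membered carbon ring closes, bridged by the furan oxygen. C2-C3 rises to a double bond. C1-C6, C2-C7 and C3-C8 drop to single bonds. The reacting atoms make a ring of six atoms at the transition state, in the endo arrangement.

Geometry comes next, one bond at a time. The optimised saddle point has C8-C6 measuring 1.87 Å at the transition state. The forecast of 2.05 Å for C8-C6 came out 0.18 Å too long. The other new bond appears with C7-C1 measuring 2.58 Å. For this distance, the forecast of 2.65 Å for C7-C1 came out 0.07 Å too long, which counts as a hit.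

How far along the way are these two bonds? A convention is needed for that: by bond order is meant the Wiberg bond order in the IAO basis, by charge the IAO charge, at B3LYP-D3(BJ)/def2-SVP. By that measure, C8-C6 has made 61% of its change in bond order at the transition state, while C7-C1 has made 22% of its change in bond order. In the calculation, the two forming bonds have made 42% of their change in bond order on average. As to where the saddle point lies on the path, the blind forecast that the transition state would be early does not hold: the saddle point is central.

Only the energy is left. One convention applies: unless something else is named, an energy here is an electronic energy at ωB97M-V/def2-TZVP on geometries from B3LYP-D3(BJ)/def2-SVP in the gas phase, and a barrier is counted from the separated molecules. On the geometry level itself the calculation gives a barrier of 6.5 kcal/mol in electronic energy above the separated molecules at B3LYP-D3(BJ)/def2-SVP in the gas phase. The product side lies at a reaction energy in electronic energy between the separate, relaxed molecules of the two sides at ωB97M-V/def2-TZVP//B3LYP-D3(BJ)/def2-SVP in the gas phase that comes to -13.4 kcal/mol. The climb to the saddle point comes out as a barrier of 14.2 kcal/mol in electronic energy above the separated molecules at ωB97M-V/def2-TZVP//B3LYP-D3(BJ)/def2-SVP in the gas phase. The blind forecast of 13.0 kcal/mol for the barrier in electronic energy above the separated molecules at ωB97M-V/def2-TZVP//B3LYP-D3(BJ)/def2-SVP in the gas phase came out 1.2 kcal/mol too low, which counts as a hit.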